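`C[C:8](C(C(F)(F)F)C(F)(F)F)([CH3:9])[N+:3](C)(C)[O-:4]>>C[C:8](C(C(F)(F)F)C(F)(F)F)=[CH2:9].C[N:3](C)[OH:4]`

`C[C:8](C(C#N)C#N)([CH3:9])[N+:3](C)(C)[O-:4]>>C[C:8](C(C#N)C#N)=[CH2:9].C[N:3](C)[OH:4]`

Each of the two reactions drawn here, read from left to right, is a Cope elimination.

One swap separates the two: the trifluoromethyl member carries two trifluoromethyl groups where the cyano member carries two cyano groups, and every other atom stays the same. In each member, the pair of groups hangs on one methine carbon, and that carbon is bonded directly to C8. The changed groups therefore sit one atom out from a reacting atom, on a carbon with no drawn bond forming or breaking.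

Each reactant is a tertiary amine oxide. N3 carries the formal plus charge, two methyl groups and O4, which carries the formal minus charge. N3 is bonded to C8, a quaternary carbon. C8 also bears a plain methyl group, the methine carbon and C9, a methyl carbon that holds H9.

The bond changes are the same in both members: H9-O4 forms, H9-C9 breaks, C8-N3 breaks, and C9-C8 rises to a double bond.

Each member gives two products. One is an alkene with a methylene end at C9, its C8 still holding the methyl group and the methine carbon with its two trifluoromethyl or two cyano groups. The other is the same for both: dimethylhydroxylamine, with N3 keeping its two methyl groups and O4 now bearing the former H9.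

A barrier means, for both members, the height above the reactant at its lowest located minimum; the energies at both levels rest on the geometries optimised at B3LYP-D3(BJ)/def2-SVP; electronic energy and the gas phase apply to every barrier here; two barriers that lie 1.0 kcal/mol or less apart count as too close to call.

The trifluoromethyl member's barrier stands at 17.5 kcal/mol and the cyano member's at 27.6 kcal/mol at M06-2X/def2-TZVP; the gap is 10.1 kcal/mol, and the lower barrier is the trifluoromethyl member's.

At ωB97M-V/def2-TZVP one finds a barrier of 16.6 kcal/mol for the trifluoromethyl member and of 27.7 kcal/mol for the cyano member; between the two lies a gap of 11.1 kcal/mol, the trifluoromethyl member being the lower.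

The barriers move by -0.9 kcal/mol for the trifluoromethyl member and by +0.1 kcal/mol for the cyano member between M06-2X/def2-TZVP and ωB97M-V/def2-TZVP; taken as the cyano member's barrier less the trifluoromethyl member's, the gap is +10.1 kcal/mol at M06-2X/def2-TZVP and +11.1 kcal/mol at ωB97M-V/def2-TZVP, a move of 1.0 kcal/mol.

Across 64 counted pairs of 80 reactions in this class, by size, the median move is 0.7 kcal/mol for a barrier and 0.3 kcal/mol for a gap, and eight gaps of ten move by 0.7 kcal/mol or less; where the gap is called at M06-2X/def2-TZVP, in 48 pairs, the order holds at ωB97M-V/def2-TZVP in 45, turns in none and is too close to call in 3; this pair is one of those counted.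

Should a further pair of this class come up, what the gap is at M06-2X/def2-TZVP serves as the estimate at ωB97M-V/def2-TZVP, and eight of ten stay within 0.7 kcal/mol of that; a single barrier is another matter: its median move, 0.7 kcal/mol, is at least twice the gap's, 0.3 kcal/mol; how true either level is lies outside these numbers.

This pair's gap moves by 1.0 kcal/mol, beyond the allowance of 0.7 kcal/mol; the trifluoromethyl member has the lower barrier at M06-2X/def2-TZVP and at ωB97M-V/def2-TZVP alike: the order holds.

How often such an estimate holds was counted on some computed cases of the class; for further cases it may hold less often.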